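`CC(=O)/[CH:3]=[CH:7]/[CH2:2][SiH:5](C)C`

Si5-C2 breaks and Si5-C3 forms in `CC(=O)/[CH:3]=[CH:7]/[CH2:2][SiH:5](C)C>>CC(=O)[C@@H:3]([CH:7]=[CH2:2])[SiH:5](C)C`. As drawn, from left to right, this step is a 1,3-silyl shift of an allylsilane. In the drawing, C2-C7 rises to a double bond and C7-C3 drops to a single bond. What sits on the reacting atoms? Silicon carries a hydrogen and two methyl groups, C2 is a methylene end, and C3 bears the carbonyl group.

The drawing leaves the timing open. Does silicon leave C2 before it reaches C3, or does it hold on to both carbons at once? Does the path pause at an intermediate on the way? Geometry comes next. The calculation locates a saddle point with a single imaginary frequency of 261i cm-1. It has the acetyl carbonyl group s-cis to the reacting C7-C3 double bond, and it shows lengths of 2.44 Å for Si5-C3 and 2.48 Å for Si5-C2 at the transition state. What are those distances to be set against? The ends of the path offer Si5-C2 measuring 1.92 Å at the reactant end of the path and Si5-C3 measuring 1.94 Å at the product end of the path.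

How far has each bond come? Here charges are IAO charges and bond orders are Wiberg bond orders in the IAO basis, at B3LYP-D3(BJ)/def2-SVP. Si5-C2 stands at 80% of its change in bond order at the transition state, and Si5-C3 stands at 23% of its change in bond order. Does that amount to a sequence? Along the path Si5-C2 changes before Si5-C3, and the path has a single stage. Where, then, does the saddle point lie between the two ends? The two forming and breaking bonds have made 52% of their change in bond order on average at the transition state, and the transition state is central.

Which carbon holds the negative charge as silicon crosses over? On the carbon being left, the calculation sets a charge of -0.52 e on C2 at the reactant end of the path beside a charge of -0.38 e on C2 at the transition state. On the carbon being reached, it sets a charge of -0.23 e on C3 at the reactant end of the path beside a charge of -0.34 e on C3 at the transition state.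

What does the passage cost? Barriers are counted from the reactant at its lowest located minimum; unless something else is named they are given in electronic energy, in the gas phase, at ωB97X-D/def2-TZVP//B3LYP-D3(BJ)/def2-SVP. On that footing the calculation arrives at a 43.8 kcal/mol barrier in electronic energy above the reactant at its lowest located minimum at ωB97X-D/def2-TZVP//B3LYP-D3(BJ)/def2-SVP in the gas phase. Does a polar continuum alter the count? Going from the gas phase to a conductor-like polarizable continuum model of acetonitrile at B3LYP-D3(BJ)/def2-SVP, in electronic energy, lowers the barrier, counted from the reactant at its lowest located minimum, by 1.6 kcal/mol. A second model needs checking too. Going from the gas phase to the SMD (solvation model based on density) continuum model of acetonitrile at B3LYP-D3(BJ)/def2-SVP, in electronic energy, moves the barrier, counted from the reactant at its lowest located minimum, by 0.9 kcal/mol, which counts as about the same. And where does the step end? The last figure to ask for is a reaction energy in electronic energy between the separate, relaxed molecules of the two sides at ωB97X-D/def2-TZVP//B3LYP-D3(BJ)/def2-SVP in the gas phase that comes to 2.4 kcal/mol.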